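`CS[C:2](=[S:9])[O:7][CH2:5][CH2:3]CC#N>>CS[C:2]([SH:9])=[O:7].N#CC[CH:3]=[CH2:5]`

`CS[C:2](=[S:9])[O:7][CH2:5][CH2:3]c1cccc(F)c1>>CS[C:2]([SH:9])=[O:7].Fc1cccc([CH:3]=[CH2:5])c1`

Each of the two reactions drawn here, read from left to right, is a Chugaev elimination.

One group separates the two structures: C3 carries a cyanomethyl group in the cyanomethyl member and a 3-fluorophenyl ring, attached at the ring carbon meta to the fluorine, in the 3-fluorophenyl member. Each reactant is a xanthate ester. Its C2 bears a methylthio group, the doubly bonded S9 and the oxygen O7, and O7 leads through the methylene carbon C5 to C3. Both reactions make and break the same bonds: H3-S9 forms, while C3-H3 and C5-O7 break. In the same step C3-C5 rises to a double bond, O7-C2 rises to a double bond, and C2-S9 drops to a single bond. At the transition state the reacting atoms S9, C2, O7, C5, C3 and H3 form a ring of six atoms. The changed group sits directly on C3, a reacting atom whose bond to H3 breaks. One product is common to both reactions: C2 holds the methylthio group, the doubly bonded O7 and S9, which now bears the former H3. The other product is an alkene with C5 as its methylene end, carrying the cyanomethyl group on C3 in the cyanomethyl member and the 3-fluorophenyl ring on C3 in the 3-fluorophenyl member.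

No lower barrier is named where the two lie within 1.0 kcal/mol; both members' barriers are counted from the reactant at its lowest located minimum; the numbers compared are electronic energies in the gas phase; no structure is optimised anew for either level: the geometries are those of B3LYP-D3(BJ)/def2-SVP. At B3LYP-D3(BJ)/def2-SVP the calculation gives 41.0 kcal/mol for the cyanomethyl member and 38.5 kcal/mol for the 3-fluorophenyl member; between the two lies a gap of 2.5 kcal/mol, the 3-fluorophenyl member being the lower. The cyanomethyl member's barrier stands at 38.7 kcal/mol and the 3-fluorophenyl member's at 36.9 kcal/mol at B3LYP-D3(BJ)/def2-TZVP, a gap of 1.8 kcal/mol with the 3-fluorophenyl member as the lower. With the change of level the cyanomethyl member's barrier moves by -2.3 kcal/mol and the 3-fluorophenyl member's by -1.6 kcal/mol; with its sign, as the 3-fluorophenyl member's barrier less the cyanomethyl member's, the gap reads -2.5 kcal/mol and then -1.8 kcal/mol: a move of 0.7 kcal/mol. Taking the counted pairs of the class together, 75 pairs of 92 reactions, 1.8 kcal/mol is the median size of a barrier's move and 0.6 kcal/mol that of a gap's; eight of ten gaps move by 1.1 kcal/mol or less; among the 56 pairs with a called gap at B3LYP-D3(BJ)/def2-SVP the order is the same at B3LYP-D3(BJ)/def2-TZVP for 43, the other way round for none and too close to call for 13; this pair is one of those counted. Turning to a further pair of the class, the gap at B3LYP-D3(BJ)/def2-TZVP is estimated as the gap at B3LYP-D3(BJ)/def2-SVP, plus or minus 1.1 kcal/mol in eight cases of ten; against a gap's 0.6 kcal/mol, a barrier's own median move is 1.8 kcal/mol: twice as much or more; what is counted is how the change of level carries through a pair, not the error of either level. Worked on this pair: a move of 0.7 kcal/mol, within the 1.1 kcal/mol that eight of ten keep; the pair's order holds: the 3-fluorophenyl member has the lower barrier at B3LYP-D3(BJ)/def2-SVP and at B3LYP-D3(BJ)/def2-TZVP.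

How often such an estimate holds was counted on some computed cases of the class; for further cases it may hold less often.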